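Start at the reactant end of the path, where no bond has yet begun to change, with the whole step in front of you: `COC(=O)[C@@:4]12C[C@@H](c3cccs3)[C@@H:1]([CH:2]=[CH:8]1)[O:6][C:5]2=O>>COC(=O)[C:4]1=[CH:8][CH:2]=[CH:1][C@H](c2cccs2)C1.O=[C:5]=[O:6]`.

The step drawn here, read from left to right, is a retro-Diels-Alder loss of carbon dioxide from the bicyclic adduct of a 2-pyrone and an alkene.

The starting material is a single bridged lactone, `COC(=O)[C@@:4]12[CH:8]=[CH:2][C@@H:1]([O:6][C:5]1=O)[C@H](c1cccs1)C2`. Two bridgehead carbons, C4 and C1, are joined by three bridges. One bridge is the alkene: C8 is attached to C4, C2 is attached to C1, and C8 and C2 share the double bond. The second bridge is the lactone link: C5 is a carbonyl carbon attached to C4, and O6 is the ring oxygen between C5 and C1. The third bridge is saturated: a methylene carbon on C4, then a carbon that bears one hydrogen and a thiophene ring and is attached to C1. Each ring traced through two of the bridges has six atoms.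

Now look at what the reacting atoms carry. C4 bears the methyl ester group and has no hydrogen; its four bonds go to the ester carbon, C5, C8 and the methylene carbon. C1 bears one hydrogen, and its other bonds go to O6, C2 and the carbon with the thiophene ring. The thiophene ring therefore stands next to C1, one carbon away, and the ester group stands directly on C4. C2 and C8 carry one hydrogen each.

Two bonds break: C4-C5 and C1-O6. These are the two bonds that tie the lactone link to the rest of the molecule. With both gone, C5 leaves with O6 and its carbonyl oxygen as carbon dioxide, `O=[C:5]=[O:6]`, and O6-C5 rises to a double bond. In the ring left behind, C4-C8 rises to a double bond, C2-C1 rises to a double bond, and C8-C2 drops to a single bond. That ring is the product `COC(=O)[C:4]1=[CH:8][CH:2]=[CH:1][C@H](c2cccs2)C1`, a six-membered ring with two double bonds joined through C8-C2. The ester group stays on C4, which is now an alkene carbon. The methylene carbon and the carbon with the thiophene ring complete the ring, and that carbon is the one stereocentre left.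

Counted from the minimum at the reactant end of the path, the energies are electronic, at B3LYP-D3(BJ)/def2-SVP in the gas phase; how far a bond has come is measured by the share made of its change in Wiberg bond order from end to end of the path.

This step's barrier is 29.1 kcal/mol and its reaction energy -13.4 kcal/mol.

The saddle point has C4-C5 at 1.84 Å (bond order 0.54) and C1-O6 at 2.14 Å (bond order 0.28).

On the mean the two breaking bonds have come 54% of their way at the saddle point; the 246 steps of its class computed alike show a median of 54%, eight of ten between 53% and 55%: this step lies at that median.

Cut in two at their median reaction energy, -9.5 kcal/mol, these steps stand so: the more downhill half has its saddle points at a median of 54%, the other half at 54%: within a point of each other: in this class the two halves do not part; this step is of the more downhill half.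

Beside two other classes computed alike, from the most downhill on, each with its median reaction energy and the median of how far the bonds have come at its saddle points: a 1,3-dipolar cycloaddition of a sulfine (a thiocarbonyl oxide) to an alkyne, 695 steps: -56.6 kcal/mol, 30%; this step's class, 246 steps: -9.5 kcal/mol, 54%; a loss of carbon dioxide from a 4-alkylidene beta-lactone to an allene, 60 steps: -3.3 kcal/mol, 61%.

In 0 of every 100 steps of this step's class the bond that stands in C4-C5's place is further along at the saddle point than the one in C1-O6's, in 100 the other way round; in 0 the two are level or no call can be made; in this step C1-O6 is the further along.

Within one point of the median of this step's class: there lie eight of ten or more of its steps, and so much a next step of the class has to allow for. At the more reliable ωB97M-V/def2-TZVP the median reaction energy for the 1,3-dipolar cycloaddition of a sulfine to an alkyne would be about -49 kcal/mol in place of -56.6 kcal/mol.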